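`N#Cc1cccc([C@:8]2(C(F)(F)F)[CH2:4][C:6](=O)[O:7]2)c1`

Start with the four-membered ring as drawn. C8 carries the trifluoromethyl group and an aromatic ring with a cyano group on it, and it is bonded to both C4 and O7. C4 is a methylene group between C8 and C6. C6 is the carbonyl carbon of the ester group, and O7 links it back to C8.

The step as drawn is `N#Cc1cccc([C@:8]2(C(F)(F)F)[CH2:4][C:6](=O)[O:7]2)c1>>N#Cc1cccc([C:8](C(F)(F)F)=[O:7])c1.O=[C:6]=[CH2:4]`.

The ring bonds C4-C8 and O7-C6 break. C4-C6 rises to a double bond and C8-O7 rises to a double bond. On the right-hand side C4 and C6 leave as the ketene, while C8 and O7 stay with the aromatic ring as a ketone that keeps its trifluoromethyl group.

The step drawn here, read from left to right, is a [2+2] cycloreversion of a beta-lactone to a ketene and a carbonyl compound.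

The forecaster reasoned that O7-C6 should be the stronger of the two breaking bonds. It expected C4-C8 to give way first, with negative charge building on C4 and positive charge on C8. The forecaster thought that the aromatic ring could spread that positive charge, though the trifluoromethyl group would resist it. O7-C6 should lengthen only after that. The forecaster concluded that the path would run in two stages, carbon-carbon cleavage and then carbon-oxygen cleavage. It judged that the products should lie above the reactant and that the transition state should be central. It thought the barrier would be of the sort met in thermal fragmentations of small lactones.

Now for the calculation. The level is B3LYP-D3(BJ)/def2-SVP in the gas phase and the energies are given in electronic energy, unless something else is named; a barrier is counted from the minimum at the reactant end of the path. The bond orders are of Wiberg's kind, in the IAO basis and the charges are IAO charges.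

The atoms to watch are C4, C8, O7 and C6. 27% into the stretch of the path in which the bonds change, the electronic energy at B3LYP-D3(BJ)/def2-SVP in the gas phase stands at 32.0 kcal/mol above the minimum at the reactant end of the path; C4-C8 is 1.80 Å long (bond order 0.82), O7-C6 is 1.59 Å long (0.76).

Where does the transition state lie? The transition state lies at 59% of the stretch of the path in which the bonds change.

The same ring bonds, C4-C8 and O7-C6, are the ones to read at that point. 59% into the stretch of the path in which the bonds change, the electronic energy at B3LYP-D3(BJ)/def2-SVP in the gas phase stands at 52.9 kcal/mol above the minimum at the reactant end of the path; C4-C8 is 2.12 Å long (bond order 0.40), O7-C6 is 1.91 Å long (0.34).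

The blind forecast that the transition state would be central does not hold: the two breaking bonds have made 63% of their change in bond order at the transition state, on average: by that measure (under 40% early, over 60% late) it is late; where it lies on the way, in per cent of the stretch, is another measure.

Turning to the sequence of the two breaking bonds, the blind forecast that C4-C8 would change before O7-C6 along the path has the bond orders leaning against it: they put O7-C6 slightly ahead, though not by enough on every measure for a firm call.

As for the shape of the energy profile, the forecast that the path would run in two stages does not hold: the path has a single stage.

Recomputing the energies on the same geometries gives a barrier of 57.3 kcal/mol in electronic energy above the minimum at the reactant end of the path at ωB97M-V/def2-TZVP//B3LYP-D3(BJ)/def2-SVP in the gas phase. The path itself comes with a barrier of 52.9 kcal/mol in electronic energy above the minimum at the reactant end of the path at B3LYP-D3(BJ)/def2-SVP in the gas phase. The blind forecast of 40.0 kcal/mol for the barrier in electronic energy above the minimum at the reactant end of the path at B3LYP-D3(BJ)/def2-SVP in the gas phase lies 12.9 kcal/mol under the calculated value.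

The point at 59% of the stretch of the path in which the bonds change is not the path's end: its energy stands 27.5 kcal/mol above the minimum at the product end of the path. The step comes with a 25.4 kcal/mol reaction energy in electronic energy between the minima at the two ends of the path at B3LYP-D3(BJ)/def2-SVP in the gas phase.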